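The bonds that have to be made and broken are labelled in the reaction as drawn, `O=[c:7]1[o:5][n:6][c:8](-[c:9]2ccc(-c3ccccc3F)nc2)[o:1]1>>O=[C:7]=[O:5].Fc1ccccc1-c1cc[c:9]([N:6]=[C:8]=[O:1])cn1`: they are C9-N6, C9-C8, N6-O5 and C7-O1. The step drawn here, read from left to right, is a loss of carbon dioxide from a dioxazolone to an isocyanate (the Lossen type).

The reactant is a single molecule built on a five-membered ring of two carbons, two oxygens and one nitrogen. In that ring, O1 and O5 are both bonded to the carbonyl carbon C7, N6 is bonded to O5 and to C8, and C8 is bonded to O1. Outside the ring, C8 carries a pyridine through C9, one of the pyridine's ring carbons. The pyridine bears a phenyl ring on the carbon next to its nitrogen, and that phenyl ring has a fluorine on the carbon next to the link between the two rings.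

The product side holds two molecules: carbon dioxide, and the isocyanate with its chain of C9, N6, C8 and O1 on the pyridine. C9-N6 is the one new bond, a single bond as drawn. C9-C8 is lost, so the pyridine is bonded to nitrogen on the product side and C8 bears no ring carbon. N6-O5 and C7-O1 both break, which opens the five-membered ring at two places and parts its atoms between the two products. C8-O1 rises to a double bond in the isocyanate. O5-C7 rises to a double bond in carbon dioxide.

The two reaction energies told here are taken between the separate, relaxed molecules of the two sides, as the product side's energy less the reactant side's; throughout this class one molecule becomes two; the geometries, the harmonic frequencies and the energies all come from one level, B3LYP-D3(BJ)/def2-SVP in the gas phase; 298.15 K, every species an ideal gas at 1 atm. A correction of -14.2 kcal/mol leads from this step's reaction energy of -41.6 kcal/mol in electronic energy to -55.8 kcal/mol in free energy. The entropy term alone comes to -12.8 kcal/mol: two molecules move and turn freely where one did, and what was vibration is now free motion; the remaining -1.4 kcal/mol of the correction comes from zero-point energy and thermal enthalpy. Over all 8,144 computed steps in which one molecule becomes two, whatever their class, none larger than 24 non-hydrogen atoms, the corrections have their median at -15.1 kcal/mol; -17.1 kcal/mol to -13.3 kcal/mol holds four in five; without a class to go by, the estimate is the electronic reaction energy less 15.1 kcal/mol, give or take 2.0 kcal/mol. That margin comes from the steps counted, most of which lose a small molecule, and does not hold for every class: many steps that split a molecule take off about 18 kcal/mol. In this one class 256 steps are counted: median correction -14.1 kcal/mol, four fifths of them between -14.6 kcal/mol and -13.7 kcal/mol; this step's own correction lies inside that range. For a further step of the class: take 14.1 kcal/mol off its electronic reaction energy to obtain the one in free energy; margin 0.5 kcal/mol, as far as that range reaches from the median; it is the correction's spread that the margin measures: how accurate the reaction energy is at this level is another matter. On this step the coarser rule gives -56.7 kcal/mol against -55.8 kcal/mol computed: 0.9 kcal/mol apart, inside the coarser rule's margin of 2.0 kcal/mol. By the class's rule the estimate is -41.6 kcal/mol less 14.1 kcal/mol, or -55.7 kcal/mol: a gap of 0.1 kcal/mol to the computed -55.8 kcal/mol, inside that rule's margin of 0.5 kcal/mol; the nearer estimate is the class's.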